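`C[C@@H](/C=C1/C=[C:6]([C@@H:2]2[CH2:1][CH2:8][C@@:4]([CH2:5]O)([OH:7])[CH2:9][CH2:3]2)C(=O)O1)C(N)=O`

We begin with the saturated carbon ring C2-C3-C9-C4-C8-C1, the part that moves in this molecule: `C[C@@H](/C=C1/C=[C:6]([C@@H:2]2[CH2:1][CH2:8][C@@:4]([CH2:5]O)([OH:7])[CH2:9][CH2:3]2)C(=O)O1)C(N)=O`. No bond forms or breaks: this is a cyclohexane ring moving out of its chair. Let us walk round the drawing and mark what hangs on that ring. C2 carries the unsaturated lactone through its bond to C6, and that lactone bears an exocyclic alkene leading to a side chain that ends in a primary amide. C4 holds the hydroxyl oxygen O7 and the hydroxymethyl carbon C5 together. The remaining ring atoms C1, C3, C8 and C9 are plain methylene groups. Behind both energies and geometries stands OrbMol v2, a neural network potential. In the chair, C6 on C2 is equatorial, O7 on C4 is equatorial and C5 on C4 is axial. The path starts from this chair, which need not be the lower one. From the chair the ring goes over to a twist-boat.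

The forecaster anchored on the parent cyclohexane, reasoning that this nearly ordinary chair would pay mainly torsional strain from eclipsing along the ring bonds on the way to the crest and the twist-boat. The large lactone group on C2 looked harmless to the forecaster, who reasoned that its single bond to the ring let it rotate away and stay in a roomy pseudo-equatorial position, at worst paying a little for contact between its carbonyl and ring hydrogens on C1 or C3. C4 held the forecaster's interest, for the axial carbon C5 there suffered gauche-type contacts across C8 and C9 that leaving the chair would ease, raising the start and letting crest and end fall a little against the parent. The geminal pair also seemed to favour a flexible form, because any chair forced one of its members axial. The hydrogen bond between O7 and the hydroxyl on C5 was judged local to C4 and likely to survive the motion, and the amide side chain was judged a remote spectator. The forecaster therefore shaved a little from each parent value.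

What does it cost the ring to leave this chair? The scale is gas-phase electronic energy, from the first minimum, where nothing else is named. The ring pays a barrier of 10.2 kcal/mol in electronic energy on its way to the transition state. A single starting conformer lies behind the barrier. The guess for the barrier in electronic energy, 10.0 kcal/mol, lay 0.2 kcal/mol too low. On the board beside it we write 10.3 kcal/mol as the free energy of activation at 298 K (low modes after Grimme). And what does the end of the path cost? Counted from the start, the final form is 5.2 kcal/mol higher in electronic energy. The guess of 5.0 kcal/mol for end minus start in electronic energy proved 0.2 kcal/mol too low. In free energy at 298 K, the end minus the start is 4.9 kcal/mol. The board also carries 5.0 kcal/mol in electronic energy for the reverse step. The potential was built to copy ωB97M-V in def2-TZVPD. We now trace the ring atoms from start to end with a single coordinate. The total pucker of the ring moves from 0.56 Å through 0.59 Å at the transition state to 0.77 Å. This is the first leg of a ring inversion; the way on to the other chair was not computed.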